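`CC[C:6](=[O:8])/[C:3](Br)=[C:2](/C)[O:7][C:5](C)=O`

At first sight of the two structures the forecaster thought of an intramolecular acyl transfer, in which the acetyl carbon C5 would leave the enol oxygen O7 for the ketone oxygen O8. The drawn reactant is `CC[C:6](=[O:8])/[C:3](Br)=[C:2](/C)[O:7][C:5](C)=O`, and the drawn product is `CC/[C:6]([O:8][C:5](C)=O)=[C:3](\Br)[C:2](C)=[O:7]`. In the reactant O7 links C2 to C5, C2 carries a methyl group, C3 carries the bromine, and C6 carries an ethyl group and O8. O8-C5 forms and O7-C5 breaks. C6-C3 and C2-O7 each rise to a double bond, while O8-C6 and C3-C2 each drop to a single bond.

The forecaster pictured C5 moving through a ring of O7, C2, C3, C6, O8 and C5. It reasoned that closing this ring would be geometrically easy because the enone was already arranged cis. The main cost was thought to lie in turning the ester carbonyl into a tetrahedral-like centre. The forecaster argued that the bromine on C3 would draw electron density from the enone and make O8 a weaker nucleophile, which would raise the barrier slightly. The ethyl and methyl groups were expected to compensate in part. From these costs the forecaster inferred a single figure for the barrier. The forecaster reasoned that reactant and product would lie close in energy because they would differ only in the ethyl and methyl termini and in small shifts of the bromine. It concluded that the transition state should be central, with O7-C5 and O8-C5 both stretched. It expected O7-C5 to remain the shorter of the two because the ester oxygen would hold on somewhat more strongly.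

The energies come next. Unless something else is named, an energy here is an electronic energy at ωB97X-D/def2-TZVP on geometries from B3LYP-D3(BJ)/def2-SVP in the gas phase, and a barrier is counted from the reactant at its lowest located minimum. The calculation assigns the step a reaction energy in electronic energy between the separate, relaxed molecules of the two sides at ωB97X-D/def2-TZVP//B3LYP-D3(BJ)/def2-SVP in the gas phase that comes to 0.2 kcal/mol. The path has a single stage, and its saddle point carries a single imaginary frequency of 378i cm-1. The climb to that saddle point comes out as a barrier in electronic energy above the reactant at its lowest located minimum at ωB97X-D/def2-TZVP//B3LYP-D3(BJ)/def2-SVP in the gas phase that comes to 15.0 kcal/mol. The blind forecast of 28.0 kcal/mol for the barrier in electronic energy above the reactant at its lowest located minimum at ωB97X-D/def2-TZVP//B3LYP-D3(BJ)/def2-SVP in the gas phase came out 13.0 kcal/mol too high.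

The geometry around the migrating carbon is the next question. The breaking bond appears with O7-C5 at 1.39 Å at the reactant end of the path and then O7-C5 at 1.76 Å at the transition state. The forecast of 1.93 Å for O7-C5 came out 0.17 Å too long. The forming bond is best traced from the other side, where the optimised structures have O8-C5 at 1.38 Å at the product end of the path and then O8-C5 at 1.74 Å at the transition state. The forecast of 1.98 Å for O8-C5 came out 0.24 Å too long. O8-C5 at the transition state, 1.74 Å, and O7-C5, 1.76 Å, are about the same.

Electronic structure offers a second view of the same point. The charges are IAO charges and the bond orders are of Wiberg's kind, in the IAO basis, at B3LYP-D3(BJ)/def2-SVP. The saddle point has an O8-C5 bond order of 0.47 at the transition state and an O7-C5 bond order of 0.45. The backbone carbons show a C6-C3 bond order of 1.33 and a C3-C2 bond order of 1.32. The two remaining carbon-oxygen bonds show a C2-O7 bond order of 1.41 and an O8-C6 bond order of 1.40. The migrating carbon appears as C5 with a charge of 0.54 e at the reactant end of the path and C5 with a charge of 0.55 e at the transition state. The departing oxygen appears as O7 with a charge of -0.33 e at the reactant end of the path and O7 with a charge of -0.39 e at the transition state. The receiving oxygen appears as O8 with a charge of -0.42 e at the reactant end of the path and O8 with a charge of -0.38 e at the transition state.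

The motion across the saddle point divides as well: O8-C5 makes up 49% of the stretching of the two forming and breaking bonds in the imaginary mode, and O7-C5 makes up 51% of the stretching of the two forming and breaking bonds in the imaginary mode. In terms of progress, O8-C5 stands at 47% of its change in bond order at the transition state, and O7-C5 stands at 54% of its change in bond order. The two forming and breaking bonds have made 51% of their change in bond order on average, with a synchronicity of 0.93 at the transition state. That leaves the look of the transition state. The blind forecast that the transition state would be central holds: the transition state is central.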